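We start at the reactant end of the path, and we put the whole step on the board: `COC(OC)[C:4](=[O:1])[N-:3][N+:8]#[C:5]c1ccccc1>>COC(OC)[c:4]1[o:1][c:5](-c2ccccc2)[n:8][n:3]1`. Let us read the left side along its chain. C4 has a double bond to O1 and a single bond to N3, and it also holds the carbon that bears the two methoxy groups. N3 has a formal negative charge and is bonded to N8. N8 has a formal positive charge and a triple bond to C5, and C5 bears the phenyl ring. The chain therefore runs O1, C4, N3, N8, C5, with O1 at one end and C5 at the other.

The step drawn here, read from left to right, is a ring closure of an N-acyl nitrile imine to a 1,3,4-oxadiazole.

The right side shows a five-membered ring of two carbons, two nitrogens and one oxygen, and the phenyl ring and the methoxy-bearing carbon both hang on it. One bond is drawn as new: C5-O1 forms. The other changes lie in bonds that stay in place. N3-C4 rises to a double bond, and C4-O1 drops to a single bond. C5-N8 is drawn triple on the left and double on the right. The formal charges on N3 and N8 are gone from the drawing on the right.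

To follow this along the path, we need two conventions on the board. For the energies, barriers are counted from the minimum at the reactant end of the path; unless something else is named they are given in electronic energy, in the gas phase, at B3LYP-D3(BJ)/def2-SVP. The bond orders are of Wiberg's kind, in the IAO basis.

Our attention goes to the two ends of the chain, C5 and O1: 1% into the stretch of the path in which the bonds change, the electronic energy at B3LYP-D3(BJ)/def2-SVP in the gas phase stands at 4.7 kcal/mol above the minimum at the reactant end of the path; C5-O1 is 2.58 Å long (bond order 0.10).

Where does the transition state lie? The transition state comes at 28% of the stretch of the path in which the bonds change. Judged by how far the bond changes have come, the transition state is early.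

How high is that saddle point? The calculation gives a barrier in electronic energy above the minimum at the reactant end of the path at B3LYP-D3(BJ)/def2-SVP in the gas phase that comes to 5.7 kcal/mol. Beside it stands a barrier in electronic energy above the minimum at the reactant end of the path at ωB97M-V/def2-TZVP//B3LYP-D3(BJ)/def2-SVP in the gas phase that comes to 4.4 kcal/mol.

Along the path the bonds change in one stage.

At what point of the path has the new bond between C5 and O1 gone through the middle of its change? C5-O1 is half changed at 63% of the stretch of the path in which the bonds change.

We come back to the pair C5 and O1 once more: 98% into the stretch of the path in which the bonds change, the electronic energy at B3LYP-D3(BJ)/def2-SVP in the gas phase stands at 21.4 kcal/mol below the minimum at the reactant end of the path; C5-O1 is 1.46 Å long (bond order 1.00).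

The point at 98% of that stretch is not the path's end: its energy stands 10.6 kcal/mol above the minimum at the product end of the path. The step carries a -32.0 kcal/mol reaction energy in electronic energy between the minima at the two ends of the path at B3LYP-D3(BJ)/def2-SVP in the gas phase. With the geometries unchanged, a better level, ωB97M-V/def2-TZVP, gives this step a reaction energy of -41.3 kcal/mol.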